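A: Two bonds have to be made in `O=C/[CH:1]=[CH:3]/[CH:5]=[CH:7]/COC[CH:2]=[CH2:8]>>O=C[C@@H:1]1[CH2:8][C@@H:2]2COC[C@@H:7]2[CH:5]=[CH:3]1`: C7-C2 and C1-C8. C3-C1 drops to a single bond, C7-C5 drops to a single bond, C2-C8 drops to a single bond, and C5-C3 rises to a double bond.

B: What links the reacting ends?

A: A tether of a methylene, the oxygen and a second methylene runs from C7 to C2. C1 carries the aldehyde group, and C8 is the methylene end of the alkene. The product has a six-membered carbon ring fused to a five-membered ring that holds the oxygen.

B: So what do we call the step?

A: As drawn, from left to right, this step is an intramolecular Diels-Alder reaction.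

B: Which saddle point do we have, and where was it found?

A: It is cis, with the aldehyde group s-trans to the C3-C1 double bond. The saddle point and the minima on both sides were optimised at B3LYP-D3(BJ)/def2-SVP, and each other level is a single point on those geometries.

B: How high is the barrier, then, and how much does that number depend on the level?

A: Unless something else is named, barriers are counted from the reactant at its lowest located minimum and given in electronic energy, in the gas phase, at B3LYP-D3(BJ)/def2-SVP. For this saddle point the calculation has a 21.8 kcal/mol barrier above the reactant at its lowest located minimum, in electronic energy at B3LYP-D3(BJ)/def2-SVP in the gas phase.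

B: And with the same functional on another basis set?

A: That single point gives a 20.9 kcal/mol barrier above the reactant at its lowest located minimum, in electronic energy at B3LYP-D3(BJ)/6-31G(d)//B3LYP-D3(BJ)/def2-SVP in the gas phase.

B: With another functional and another basis set?

A: There the saddle point stands at a 20.9 kcal/mol barrier above the reactant at its lowest located minimum, in electronic energy at PBE0-D3(BJ)/def2-TZVP//B3LYP-D3(BJ)/def2-SVP in the gas phase.

B: Now the whole step, from reactant to product. What comes out?

A: The geometry's own level yields a -30.1 kcal/mol reaction energy between the reactant and the product, each at its lowest located minimum, in electronic energy at B3LYP-D3(BJ)/def2-SVP in the gas phase. The first single point yields a -30.1 kcal/mol reaction energy between the reactant and the product, each at its lowest located minimum, in electronic energy at B3LYP-D3(BJ)/6-31G(d)//B3LYP-D3(BJ)/def2-SVP in the gas phase. The second yields a -36.0 kcal/mol reaction energy between the reactant and the product, each at its lowest located minimum, in electronic energy at PBE0-D3(BJ)/def2-TZVP//B3LYP-D3(BJ)/def2-SVP in the gas phase.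

B: Back to the barrier. How large is the shift for the first single point?

A: In electronic energy in the gas phase, the change from B3LYP-D3(BJ)/def2-SVP to B3LYP-D3(BJ)/6-31G(d)//B3LYP-D3(BJ)/def2-SVP moves the barrier, counted from the reactant at its lowest located minimum, by 0.9 kcal/mol: the two values count as about the same.

B: And for the second?

A: In electronic energy in the gas phase, the change from B3LYP-D3(BJ)/def2-SVP to PBE0-D3(BJ)/def2-TZVP//B3LYP-D3(BJ)/def2-SVP moves the barrier, counted from the reactant at its lowest located minimum, by 0.9 kcal/mol: the two values count as about the same.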